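`Br[C:3]#[N+:8][O-:7].COC[C:9](C(F)F)=[O:2]>>COC[C@@:9]1(C(F)F)[O:7][N:8]=[C:3](Br)[O:2]1`

`[CH:3]#[N+:8][O-:7].COC[C:9](C(F)F)=[O:2]>>COC[C@@:9]1(C(F)F)[O:7][N:8]=[CH:3][O:2]1`

Read from left to right, both reactions drawn here are of one class: each is a 1,3-dipolar cycloaddition of a nitrile oxide to a carbonyl group.

The bromo member and the hydrogen member differ in one group: the bromo member carries a bromine atom on C3 of the nitrile oxide, and the hydrogen member carries a hydrogen atom at that position. In both members the nitrile oxide is built on the three-atom unit C3, N8 and O7, with a triple bond C3-N8, a formal positive charge on N8 and a formal negative charge on O7. Its partner, the same molecule in both members, is a ketone: the carbonyl carbon C9 is double-bonded to O2 and bears a methoxymethyl group and a difluoromethyl group. In both reactions C3-O2 and O7-C9 form, and no bond breaks as drawn. C3-N8 drops to a double bond, and O2-C9 drops to a single bond. The changed group stands on C3, a reacting atom that gains the new bond to O2 and keeps its group throughout. Each product is a neutral ring of five atoms, running C9, O7, N8, C3, O2. C3 bears the bromine atom in the product of the bromo member and the hydrogen atom in the product of the hydrogen member. C9 is bonded to both ring oxygens and keeps its methoxymethyl and difluoromethyl groups.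

One set of geometries, from the gas phase, serves both media; either member's barrier starts from the separated molecules; at 1.0 kcal/mol or less a gap counts as too close to call; electronic energy and the level B3LYP-D3(BJ)/def2-SVP hold for every barrier here.

The bromo member comes to a barrier of 6.2 kcal/mol in the gas phase, the hydrogen member to one of 10.3 kcal/mol; the gap is 4.1 kcal/mol, and the lower barrier is the bromo member's.

The bromo member's barrier stands at 8.7 kcal/mol and the hydrogen member's at 12.4 kcal/mol in a conductor-like polarizable continuum model of acetonitrile: the bromo member has the lower one, by 3.7 kcal/mol.

Set against the gas phase, the conductor-like model of acetonitrile moves the bromo member's barrier by +2.5 kcal/mol and the hydrogen member's by +2.1 kcal/mol; the gap between the two, counted as the hydrogen member's barrier less the bromo member's, changes from +4.1 kcal/mol to +3.7 kcal/mol, by 0.4 kcal/mol.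

Over 38 counted pairs, made of 39 reactions of this class, by size, the median move is 2.7 kcal/mol for a barrier and 0.3 kcal/mol for a gap, and eight gaps of ten move by 0.5 kcal/mol or less; 33 of the pairs have a gap that is called in the gas phase: in the conductor-like model of acetonitrile the order is kept in 32 of these, turned round in none and too close to call in 1; this pair is one of those counted.

Where a further pair of the class comes in, the gap in the gas phase carries over to the conductor-like model of acetonitrile as it is, within 0.5 kcal/mol in eight cases of ten; a single barrier is another matter: its median move, 2.7 kcal/mol, is at least twice the gap's, 0.3 kcal/mol; how true the continuum model is lies outside these numbers.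

The gap of this pair moves by 0.4 kcal/mol, which lies within the 0.5 kcal/mol of eight in ten; the pair's order holds: the bromo member has the lower barrier in the gas phase and in the conductor-like model of acetonitrile.

How often such an estimate holds was counted on some computed cases of the class; for further cases it may hold less often.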